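Student: How high is the barrier when `[H]/[N:6]=[CH:5]/C` hands two hydrogens to `[CH2:2]=[C:8](C)CC`, and what does the transition state look like?

Tutor: Let us begin as somebody would who has only the drawn structures. The forecaster pictured the imine as a donor of two hydrogens, passing both to the alkene through a ring of reacting atoms. The forecaster reasoned that the carbon-bound hydrogen would be harder to pull off than the nitrogen-bound one, and it reasoned that this should make the climb a costly one. The forecaster thought the reaction energy would be negative. The forecaster also argued that the substituted alkene carbon, with its methyl and ethyl groups, should be harder to reach than the terminal methylene end, and that this should add to the barrier. From the same two thoughts it reasoned that the hydrogen leaving nitrogen should already sit close to the methylene carbon at the saddle point, while the hydrogen leaving carbon was expected to stand further from its target. Finally, the forecaster judged that a release of energy and the need to break a strong bond should balance, so that the saddle point was expected to lie in the middle of the path.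

Now the names and the atoms. In what follows, partner A is `[H]/[N:6]=[CH:5]/C`, which bears H6, C5, N6 and H5, and partner B is `[CH2:2]=[C:8](C)CC`, which bears C2 and C8. Reading the drawn structures, C5-H5 breaks and N6-H6 breaks, while C8-H5 forms and C2-H6 forms. The reacting atoms C5, N6, H6, C2, C8 and H5 close a ring of six atoms at the saddle point.

We start with geometry. Take the hydrogen that travels to the substituted carbon. The optimised saddle point has C8-H5 at 1.49 Å at the transition state. The forecast of 1.45 Å for C8-H5 came out 0.04 Å too short, which counts as a hit. Then the hydrogen that travels from nitrogen to the methylene end. Here the structure shows C2-H6 at 1.32 Å. On this second distance, the forecast of 1.35 Å for C2-H6 came out 0.03 Å too long, which counts as a hit. For the two bonds that are given up, the same structure has C5-H5 at 1.27 Å and N6-H6 at 1.36 Å.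

Your question about the height needs a convention before any energy is named. Throughout, the level is ωB97M-V/def2-TZVP//B3LYP-D3(BJ)/def2-SVP in the gas phase and the energies are given in electronic energy, unless something else is named; a barrier is counted from the separated molecules. With the distances settled, we can turn to the climb itself, for which the calculation finds a 37.9 kcal/mol barrier in electronic energy above the separated molecules at ωB97M-V/def2-TZVP//B3LYP-D3(BJ)/def2-SVP in the gas phase. As to that height, the blind forecast of 38.0 kcal/mol for the barrier in electronic energy above the separated molecules at ωB97M-V/def2-TZVP//B3LYP-D3(BJ)/def2-SVP in the gas phase came out 0.1 kcal/mol too high, which counts as a hit. Beyond the saddle point, the products lie at a reaction energy of -20.1 kcal/mol in electronic energy between the separate, relaxed molecules of the two sides at ωB97M-V/def2-TZVP//B3LYP-D3(BJ)/def2-SVP in the gas phase.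

What remains is where on the path the saddle point sits. A word on terms: by bond order is meant the Wiberg bond order in the IAO basis, by charge the IAO charge, at B3LYP-D3(BJ)/def2-SVP. Counted that way, the four forming and breaking bonds have made 46% of their change in bond order on average at the transition state. The blind forecast that the transition state would be central holds: the saddle point is central.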